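Four bonds have to be made or broken in `COC(=O)C[NH2+:4][BH3-:7].C[N:5]=[CH2:3]>>COC(=O)C[NH:4][BH2:7].C[NH:5][CH3:3]`: H4-N5 and H7-C3 form, H4-N4 and B7-H7 break. As drawn, from left to right, this step is a transfer of two hydrogens from an amine borane to an imine. The amine borane `[BH3-:7][NH2+:4]CC(=O)OC` carries at N4 the boron B7, two hydrogens, H4 among them, and a methylene group bonded to a methyl ester group. B7 bears three hydrogens, of which H7 is one. As drawn, N4 has a formal positive charge and B7 a formal negative charge. The imine `[CH2:3]=[N:5]C` has a methyl group on N5 and a double bond from N5 to C3, and C3 is a methylene end with two hydrogens. The two atoms that receive hydrogen, N5 and C3, are bonded to each other in the imine, and the two that give it up, N4 and B7, are bonded to each other in the amine borane. In the products C3-N5 drops to a single bond. The amine `C[NH:5][CH3:3]` is new: N5 now bears the former H4, and C3, with the former H7, is a second methyl group on N5. In `[BH2:7][NH:4]CC(=O)OC` N4 bears one hydrogen, B7 bears two, and neither atom carries a formal charge. Both barriers start from the separated molecules; B3LYP-D3(BJ)/def2-SVP is the level of geometries, harmonic frequencies and energies alike; the gases are ideal, 1 atm each, 298.15 K; in this class two molecules meet at the saddle point. Zero-point energy, thermal enthalpy and entropy all change on the way up; the first two changes, and minus the temperature times the third, make the electronic barrier a free energy of activation. In free energy the barrier of this step reads 15.3 kcal/mol, in electronic energy 5.2 kcal/mol: they differ by the correction, +10.1 kcal/mol. Taken alone the entropy term amounts to +12.5 kcal/mol; joining two freely moving molecules into one unit at the saddle point trades translation and rotation for vibration. 122 steps of the class are counted: their median correction is +10.4 kcal/mol, and four of five run from +9.2 kcal/mol to +11.7 kcal/mol; this step's correction lies inside that range. For a further step of the class: its electronic barrier plus 10.4 kcal/mol, margin 1.3 kcal/mol: enough in at least four of five counted steps. Applied here the rule yields 15.6 kcal/mol, the calculation 15.3 kcal/mol; that leaves 0.3 kcal/mol, which is inside the margin. On the same geometries the more reliable ωB97M-V/def2-TZVP gives this step an electronic barrier of 13.5 kcal/mol.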